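Bonds to make and break in `C/[N:5]=[C:9](N)/[C:7](C)=[CH:4]\C>>C[N:5]1[C:9](N)=[C:7](C)[C@H:4]1C`: C4-N5 has to be made, no bond breaks outright, and three further bonds change their order. What is called its class here: steps of two public data sets, computed anew, whose bonds form, break and change in order between the same elements and in the same pattern as this one's.

The reactant is an open chain with the four reacting atoms in a row, N5, C9, C7 and C4, and a double bond at each end of the row. C9 and N5 share one of the double bonds, C7 and C4 share the other, and C9-C7 is the single bond between them. N5 bears a methyl group and has no hydrogen. C9 bears an amino group, and the stretch of chain from N5 to C9 with that amino group is an amidine. C7 bears a methyl group and has no hydrogen. C4, at the other end of the row, bears one hydrogen and one methyl group. Both double bonds are drawn with a fixed configuration. No atom carries a formal charge on either side, and reactant and product are isomers: no hydrogen and no group passes to another atom.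

The two ends of the row, N5 and C4, join: C4-N5 forms. C7-C4 drops to a single bond. C9-N5 drops to a single bond. C9-C7 rises to a double bond. At the saddle point the reacting atoms form a ring of four atoms.

The product is a four-membered ring of one nitrogen and three carbons, with its one double bond between C9 and C7. N5 now bears three single bonds, and C4 is a stereocentre, drawn with one configuration.

Barriers from the minimum at the reactant end of the path, in electronic energy, in the gas phase, on geometries optimised at B3LYP-D3(BJ)/def2-SVP. -0.2 kcal/mol: by so much this step's barrier moves from B3LYP/def2-SVP, 46.7 kcal/mol, to B3LYP-D3(BJ)/def2-SVP, 46.5 kcal/mol. In its class, 261 steps computed alike, the same change comes to -0.1 kcal/mol in the median and to between -0.7 kcal/mol and +0.4 kcal/mol in eight of ten: this step lies inside that span. A small median move, -0.1 kcal/mol: what counts on a next step of this class computed alike is the allowance, 0.6 kcal/mol around the barrier at B3LYP/def2-SVP with the median added: it held in eight of ten or more of these steps. This step's own sum, 46.6 kcal/mol, misses its barrier at B3LYP-D3(BJ)/def2-SVP by 0.1 kcal/mol: within the allowance; without the median added the miss is 0.2 kcal/mol; this step is one of the 261 steps counted.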